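`C[N+:6](C)([C@@H:3](c1ccccc1Cl)[CH:4]=[CH2:9])[O-:2]`

Take the bonds to be made and broken, C9-O2 and C3-N6, in this reaction: `C[N+:6](C)([C@@H:3](c1ccccc1Cl)[CH:4]=[CH2:9])[O-:2]>>C[N:6](C)[O:2][CH2:9]/[CH:4]=[CH:3]\c1ccccc1Cl`. As drawn, from left to right, this step is a [2,3]-Meisenheimer rearrangement of an allylic amine oxide. What do you start from? N6 carries a formal plus charge and four substituents: two methyl groups, O2 and C3. O2 carries the formal minus charge. And what sits on C3? You find one hydrogen, the vinyl carbon C4 and a phenyl ring with a chlorine on the carbon next to the point of attachment, and C3 is a stereocentre as drawn. C4 is double-bonded to C9, a methylene end. Now read the right-hand side. C3-N6 is lost, and C9-O2 is the new bond. C9-C4 drops to a single bond, and C4-C3 rises to a double bond. What do you end with? It is a neutral molecule, with O2 bonded to N6 and C9. Across the C4-C3 double bond, C9 and the chlorinated ring stand cis as drawn. All barriers rest on electronic energies from B3LYP-D3(BJ)/def2-SVP; the geometries are those optimised in the gas phase, and a solvent model enters by single-point energies on them; as its zero a barrier has the reactant at its lowest located minimum. For this step the calculation gives a barrier of 10.2 kcal/mol in the gas phase and of 11.5 kcal/mol in a conductor-like polarizable continuum model of toluene; the shift with the change of medium is +1.3 kcal/mol. Among the steps counted for the class, 45 in all, the same change of medium shifts the barrier by +2.4 kcal/mol in the median, and by +1.0 kcal/mol to +3.2 kcal/mol in eight of ten; this step is one of the counted; it lies within that span. As for a further step of this class, the barrier in the conductor-like model of toluene is estimated as the one in the gas phase plus 2.4 kcal/mol; the margin on that is 1.4 kcal/mol (so far does the span reach from its median); the margin takes up the spread of the shift: how near a continuum model comes to a real solvent is another matter; more than half of the median shift is margin here (1.4 kcal/mol of 2.4 kcal/mol): the direction carries to a further step, the size much less so. Taking this step as the case, 10.2 kcal/mol plus 2.4 kcal/mol is 12.6 kcal/mol; the calculation in the conductor-like model of toluene gives 11.5 kcal/mol; the gap, 1.1 kcal/mol, lies inside the margin; the barrier in the gas phase, left as it is, lies 1.3 kcal/mol from the value computed in the conductor-like model of toluene. With the geometries unchanged, a better level, ωB97M-V/def2-TZVP, gives this step a gas-phase barrier of 20.1 kcal/mol.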